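`N#Cc1ccc([N:8]2[CH2:5][CH2:1][C:7]2=O)cc1>>N#Cc1ccc([N:8]=[C:7]=O)cc1.[CH2:5]=[CH2:1]`

`CC[N:8]1[CH2:5][CH2:1][C:7]1=O>>CC[N:8]=[C:7]=O.[CH2:5]=[CH2:1]`

The two reactions drawn here belong to one class: read from left to right, each is a [2+2] cycloreversion of a beta-lactam to an alkene and an isocyanate.

The single change between the two structures is the group on N8: a 4-cyanophenyl group in the 4-cyanophenyl member and an ethyl group in the ethyl member. Each reactant is built on a four-membered ring of N8, C5, C1 and C7. C7 carries the carbonyl oxygen, C1 and C5 are methylene carbons, and N8 is bonded to both C5 and C7 within the ring. In both members two ring bonds break, C1-C7 and C5-N8, and no bond forms between atoms that were unconnected. C1-C5 rises to a double bond, and N8-C7 rises to a double bond. The varied group sits directly on a reacting atom: N8 is one end of the breaking C5-N8 bond. In the 4-cyanophenyl member, N8 is attached to a carbon of the benzene ring, and the cyano group stands para to that carbon, further off from the reacting atoms. In the ethyl member, N8 is attached to the methylene carbon of the ethyl group. C1 and C5 end up as ethene in both reactions. N8, C7 and the oxygen end up as the isocyanate, which carries the 4-cyanophenyl group in one member and the ethyl group in the other.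

The level B3LYP-D3(BJ)/def2-SVP and the gas phase apply to every barrier here; both kinds of energy are computed on one set of geometries, optimised at B3LYP-D3(BJ)/def2-SVP, with the harmonic frequencies from there; the two barriers have the same kind of zero: the reactant at its lowest located minimum; gaps of 1.0 kcal/mol or less are left uncalled; a free energy here means 298.15 K and an ideal gas at 1 atm for every molecule.

For the 4-cyanophenyl member the barrier in electronic energy is 57.9 kcal/mol, for the ethyl member it is 58.6 kcal/mol; at 0.7 kcal/mol apart the two are too close to call.

In free energy one finds a barrier of 53.3 kcal/mol for the 4-cyanophenyl member and of 54.6 kcal/mol for the ethyl member; the 4-cyanophenyl member's is the lower by 1.3 kcal/mol.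

With the change of the kind of energy the 4-cyanophenyl member's barrier moves by -4.6 kcal/mol and the ethyl member's by -4.0 kcal/mol; the gap, the ethyl member's barrier less the 4-cyanophenyl member's, goes from +0.7 kcal/mol to +1.3 kcal/mol: a move of 0.6 kcal/mol.

With 41 pairs of 32 reactions of this class counted, barriers move by 4.2 kcal/mol in the median, gaps by 0.6 kcal/mol, each taken without its sign; in eight of ten pairs the gap moves by 1.0 kcal/mol at most; where the gap is called in electronic energy, in 12 pairs, the order holds in free energy in 8, turns in none and is too close to call in 4; this pair is one of those counted.

With a further pair of the class in view, the gap in electronic energy stands for the gap in free energy, give or take 1.0 kcal/mol in eight cases of ten; the barriers themselves move at least twice as far: 4.2 kcal/mol in the median against 0.6 kcal/mol; how true the harmonic treatment is lies outside these numbers.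

Here the gap moves by 0.6 kcal/mol, which is within the allowance of 1.0 kcal/mol; and an order that cannot be called in electronic energy is called in free energy: the lower barrier is the 4-cyanophenyl member's.

How often such an estimate holds was counted on some computed cases of the class; for further cases it may hold less often.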